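How far does the barrier for this alcohol's loss of dihydrogen depend on the way it is computed, and what do I allow for on a next step of the same kind?

Start with the drawing: `C[C@H](C#N)C[CH2:5][OH:3]>>C[C@H](C#N)C[CH:5]=[O:3].[H][H]`. In it, C5 carries the hydroxyl group, made up of O3 and its hydrogen H3, along with two hydrogens, one of them H5, and a methylene carbon. What changes in this step is this: a hydrogen-hydrogen bond forms, a carbon-hydrogen bond breaks, a hydrogen-oxygen bond breaks and a carbon-oxygen single bond becomes a double bond; the class of this step holds steps that start from one molecule, taken from two public data sets and computed anew, that share one pattern of such changes with it. Of a structure only the changing bonds, and which of them have an atom in common, decide on membership; 9 non-hydrogen atoms is the largest member's size.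

The starting molecule is an alcohol whose methylene carbon is joined in turn to a stereogenic carbon bearing a methyl group, a cyano group and one hydrogen. O3 bears C5 and H3, and no atom carries a formal charge as drawn. The two hydrogens that leave sit on neighbouring atoms: H5 on C5 and H3 on O3. C5-H5 breaks, O3-H3 breaks, and H5-H3 forms, giving dihydrogen as the second product. C5-O3 rises to a double bond. The other product is an aldehyde, in which C5 bears the doubly bonded O3, one hydrogen and the methylene carbon. At the saddle point the reacting atoms C5, O3, H3 and H5 form a ring of four atoms.

The geometries come from B3LYP-D3(BJ)/def2-SVP; the barriers, electronic energies in the gas phase, count from the minimum at the reactant end of the path. -0.5 kcal/mol: by so much this step's barrier moves from B3LYP/def2-SVP, 88.5 kcal/mol, to B3LYP-D3(BJ)/def2-SVP, 88.0 kcal/mol. Of its class 106 steps are computed alike: for them that move has a median of -0.5 kcal/mol, and eight of ten lie between -1.0 kcal/mol and -0.3 kcal/mol: this step lies inside that span. In the median the class hardly moves, by -0.5 kcal/mol: what matters is the allowance; for a next step computed alike expect the barrier at B3LYP-D3(BJ)/def2-SVP within 0.5 kcal/mol of its barrier at B3LYP/def2-SVP plus the class's median: the sum lay that near in eight of ten or more of the steps counted. Left as it stands, this step's 88.5 kcal/mol at B3LYP/def2-SVP lies 0.5 kcal/mol from its barrier at B3LYP-D3(BJ)/def2-SVP; adding the median gives 88.0 kcal/mol and leaves 0.0 kcal/mol: within the allowance. This step is one of the 106 steps counted.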